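Which bonds change in `[CH:5]#[CH:1].C[S:2][OH:4]>>C[S@:2]([CH:1]=[CH2:5])=[O:4]`, and what barrier does the step carry? The alkyne has one hydrogen on each of C1 and C5; the sulfenic acid has a methyl group on S2 and, next to it, O4 with its hydrogen H4. The step drawn here, read from left to right, is a syn addition of a sulfenic acid to an alkyne over five centres, giving the vinyl sulfoxide. Two bonds form and one breaks. H4 passes from O4 to C5, so O4-H4 breaks and C5-H4 forms. C1-S2 forms between the sulfur and the other alkyne carbon. C5-C1 is drawn triple in the alkyne and double in the product. The sulfur-oxygen bond is drawn single in the acid and double in the product. In the product, C1 carries S2, C5 and one hydrogen; C5 is a methylene end, with the former H4 as one of its two hydrogens; S2 carries the methyl group, O4 and C1, and is drawn as a stereocentre. The level is B3LYP-D3(BJ)/def2-SVP throughout, and the kind of energy is electronic; every barrier is taken from the separated molecules; the structures are the gas-phase ones throughout, and a solvent model is laid on them in single-point calculations. For this step a barrier of 7.6 kcal/mol in the gas phase stands beside one of 10.7 kcal/mol in a conductor-like polarizable continuum model of acetonitrile: a change of +3.1 kcal/mol. Across the 338 steps counted in this class, the same change of medium shifts the barrier by +3.0 kcal/mol in the median, and by +2.3 kcal/mol to +3.7 kcal/mol in eight of ten; this step is one of the counted; it lies within that span. Where a further step of this class comes in, the barrier in the conductor-like model of acetonitrile is estimated as the one in the gas phase plus 3.0 kcal/mol; the margin on that is 0.7 kcal/mol (so far does the span reach from its median); the margin is on the shift alone, not on how true the continuum model is. This step's barrier by the rule is 7.6 kcal/mol plus 3.0 kcal/mol, which is 10.6 kcal/mol; the calculation in the conductor-like model of acetonitrile gives 10.7 kcal/mol; the two lie 0.1 kcal/mol apart, inside the margin; without the 3.0 kcal/mol of the rule the gap is 3.1 kcal/mol.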